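In `C[N:2]=[CH2:3].C/N=[CH:9]\[CH3:7]>>CN=[C:9]=[CH2:7].C[NH:2][CH3:3]`, the bonds C3-H7 and N2-H9 have to be made and H7-C7 and H9-C9 have to be broken: what do the two molecules bear at these atoms, and what barrier does the step have?

This step is classed by the bonds that change in it: a carbon-hydrogen bond forms, a hydrogen-nitrogen bond forms, two carbon-hydrogen bonds break, a carbon-carbon single bond becomes a double bond and a carbon-nitrogen double bond becomes a single bond; the other members are steps that start from two molecules, taken from a public data set and computed anew, that share this pattern. Membership goes by the changing bonds and by which of them share an atom, not by what else the molecules bear; the largest member has 9 non-hydrogen atoms.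

`C[N:2]=[CH2:3]` is an imine: N2 bears a methyl group and a double bond to C3, and C3 is a methylene end with two hydrogens. `C/N=[CH:9]\[CH3:7]` is an imine as well, with a methyl group on its nitrogen. C9, its imine carbon, bears H9 and the carbon C7; C7 is a methyl carbon, and H7 is one of its three hydrogens. The step hands two hydrogens from this molecule to the other: H9 passes from C9 to N2, and H7 passes from C7 to C3. At the saddle point the reacting atoms form a ring of six atoms: C3, H7, C7, C9, H9 and N2. C3-N2 drops to a single bond and C7-C9 rises to a double bond. The products are `[CH2:7]=[C:9]=NC`, a ketenimine in which C9 bears no hydrogen and stands between two double bonds, and `C[NH:2][CH3:3]`, dimethylamine, in which N2 bears the former H9 and C3 has become a methyl group.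

Counted from the separated molecules: electronic energies, gas phase, geometries from B3LYP-D3(BJ)/def2-SVP throughout. Between B3LYP-D3(BJ)/def2-SVP and ωB97M-V/def2-TZVP this step's barrier moves by +10.8 kcal/mol: from 52.0 kcal/mol to 62.8 kcal/mol. Among the 54 steps of its class computed alike the median move is +9.5 kcal/mol; between +8.4 kcal/mol and +11.5 kcal/mol lie eight of ten: this step lies inside that span. The barrier at B3LYP-D3(BJ)/def2-SVP with the class's median added came within 2.0 kcal/mol of the barrier at ωB97M-V/def2-TZVP in eight of ten or more of these steps: allow for as much on a next step of the class. With nothing added this step's barrier at B3LYP-D3(BJ)/def2-SVP lies 10.8 kcal/mol from the one at ωB97M-V/def2-TZVP; the class's median brings it to 61.5 kcal/mol, which is 1.3 kcal/mol off: within the allowance. This step is itself among the 54 steps counted.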